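The forecaster's first thought is that this should be a four-centre exchange. It pictured the four reacting atoms in one small ring and expected such a ring to cost a good deal of energy. Let us draw what we can all read off the structures. On the left of the board stands the acid `C[C:7](O)=[O:8]`, next to it the amino ether `C[O:6][CH2:2]N`, and on the right the single product `C[O:6][C:7](C)(O)[O:8][CH2:2]N`. Between these pictures O6-C7 forms, C2-O8 forms and C2-O6 breaks. C7-O8, drawn double in the acid, drops to a single bond in the product. C7, O8, C2 and O6 make up a ring of four atoms at the saddle point. C2 is a methylene carbon that carries the amino group, and C7 carries a methyl and a hydroxyl group.

Now the rest of the forecaster's argument. The forecaster reasoned that the nitrogen lone pair would support positive character on C2 as its bond to the methoxy oxygen stretches. It thought that this help should offset a part of the cost of the ring, and on that balance it guessed its barrier. The forecaster judged the acid's carbonyl group to be only a weak partner for both new bonds. It expected the exchange of the carbonyl pi bond for sigma bonds to leave the two sides close in energy, so that the transition state should be central. For the geometry, the forecaster expected the breaking bond to be clearly stretched and expected the new bond from O6 to C7 to be still long, a shade beyond the breaking one.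

We turn to the saddle point itself, and the geometry comes before anything else. The calculation gives O6-C7 at 1.60 Å and C2-O8 at 2.44 Å and C2-O6 at 2.50 Å at the transition state. To see what these distances mean for the bonding we need bond orders, and here the charges are IAO charges and the bond orders are of Wiberg's kind, in the IAO basis, at B3LYP-D3(BJ)/def2-SVP on the data set's geometries. On how far each bond has come: C2-O6 has made 86% of its change in bond order at the transition state, and O6-C7 has made 70% of its change in bond order. For the remaining new bond, C2-O8 has made 19% of its change in bond order. Over the set, the three forming and breaking bonds have made 58% of their change in bond order on average. The carbonyl bond shows up in the calculation as C7-O8 with a bond order of 1.35. For the charges on the methylene carbon and the migrating oxygen the calculation gives a charge of 0.02 e on C2 and a charge of -0.48 e on O6.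

Now we need energies, and a convention for them: the level is B3LYP-D3/TZVP in the gas phase and the energies are given in electronic energy, unless something else is named; a barrier is counted from the separate reactants, each as the data set optimised it on its own. The energies are the RGD1 data set's own, at B3LYP-D3/TZVP; the set assigned the saddle point to this reaction with a trained classifier and reports no path followed from it at a DFT level; bond orders and charges are ours, at B3LYP-D3(BJ)/def2-SVP on the data set's geometries. For the height of the saddle point the calculation gives a barrier of 42.1 kcal/mol in electronic energy at B3LYP-D3/TZVP in the gas phase (above the separate reactants, each as the data set optimised it on its own). Between the two sides of the board it gives a reaction energy of -2.4 kcal/mol in electronic energy at B3LYP-D3/TZVP in the gas phase (between the molecules of the two sides, each as the data set optimised it on its own). For the way back it gives a reverse barrier of 44.6 kcal/mol in electronic energy at B3LYP-D3/TZVP in the gas phase (above the product as the data set optimised it on its own).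

That leaves us to go through the guesses one by one. On the look of the saddle point: the blind forecast that the transition state would be central holds: the saddle point is central. On the new bond to the carbonyl carbon: the blind forecast of 2.05 Å for O6-C7 at the transition state came out 0.45 Å too long. On the bond that breaks: the forecast of 2.00 Å for C2-O6 came out 0.50 Å too short. On the height: the blind forecast of 33.0 kcal/mol for the barrier in electronic energy at B3LYP-D3/TZVP in the gas phase (above the separate reactants, each as the data set optimised it on its own) came out 9.1 kcal/mol too low.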